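`[Pd+:6]([c:3]1ccc(O[C@H](CCNC)c2ccccc2)cc1)(<-[P:1](C)(C)C)<-[OH:4][B-:2]1([c:5]2ccc(F)cc2)OCCO1`

A: Next to Pd6 sit an aryl ring through C3, a phosphorus P1 and a hydroxyl oxygen O4, and that oxygen also carries boron B2. `[Pd+:6]([c:3]1ccc(O[C@H](CCNC)c2ccccc2)cc1)(<-[P:1](C)(C)C)<-[OH:4][B-:2]1([c:5]2ccc(F)cc2)OCCO1>>[Pd:6]([c:3]1ccc(O[C@H](CCNC)c2ccccc2)cc1)(<-[P:1](C)(C)C)([c:5]1ccc(F)cc1)<-[OH:4][B:2]1OCCO1`

B: On B2 I read the fluorophenyl ring through C5 and the glycol ring through its oxygens. P1 belongs to trimethylphosphine

A: What happens here is a transmetalation from a bound boronate. Pd6-C5 forms and C5-B2 breaks. This is one step of the cycle, from a complex taken as formed.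

B: The forecaster, seeing only the drawing, took Pd6 for an electron-poor cationic centre with an open site opposite P1, and reasoned that C5 would already lean toward that site in the gas phase, leaving the starting minimum preorganised. It pictured the saddle point as a ring of Pd6, O4, B2 and C5. It judged the bond from C5 to boron already weak and electron-rich, with the glycol ring a good leaving fragment as boron regains planarity and oxygen donation on becoming neutral. It gave the para fluorine only a minor damping effect on the migrating carbon, treated the distant ether and amine chain as a spectator, and therefore expected a modest barrier. It placed the saddle point early to central, with the bond to boron stretched moderately and the forming bond to palladium still well short of complete. It judged the step clearly downhill, reasoning that a strong bond between palladium and carbon and neutralised charge separation outweigh a weakened oxygen donor opposite C3 and mutually cis aryl groups.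

A: And the calculation?

B: Gas phase and electronic energy hold throughout, and the start of the step is the zero; a free energy is named as such. Behind the numbers is a neural network potential, OrbMol v2, built to match ωB97M-V/def2-TZVPD; only one starting conformer was followed. The step carries a 12.1 kcal/mol barrier in electronic energy. Beside it stands a free energy barrier of 11.7 kcal/mol at 298 K, low modes after Grimme. For the barrier the guess was 11.0 kcal/mol, 1.1 kcal/mol too low.

A: How does the end compare with the start?

B: The two minima lie 0.9 kcal/mol apart in electronic energy, too little to call one the lower. Counted in free energy, end minus start is 0.3 kcal/mol. The forecast of -14.0 kcal/mol for end minus start was 14.9 kcal/mol too low.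

A: What does the geometry look like at the transition state?

B: Around Pd6, C5 faces P1 and O4 faces C3 at the transition state. At the transition state Pd6-C5 comes to 2.15 Å; it is 2.33 Å in the first minimum and 2.05 Å in the second minimum. The guess for the forming bond at the saddle point, 2.26 Å, lay 0.11 Å too long. C5-B2 is 1.64 Å in the first minimum and 2.04 Å at the transition state. On the breaking bond at the saddle point the forecaster said 1.85 Å, which is 0.19 Å too short.

A: And the remaining bonds around the metal and boron?

B: In the first minimum B2-O4 is 1.55 Å, at the transition state 1.45 Å, in the second minimum 1.39 Å. The sum of the three oxygen-boron-oxygen angles at B2 is 325° in the first minimum, 343° at the transition state and 360° in the second minimum. Pd6-O4 goes from 2.13 Å in the first minimum to 2.17 Å at the transition state. Pd6-P1 moves from 2.21 Å through 2.27 Å at the transition state to 2.34 Å. Pd6-C3 is 1.98 Å at all three points.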